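The question is which bonds change in the step `CO[B:7](OC)[C@@H:2]1[CH:6]=[CH:5][CH:8]=[C:1]1c1ccco1>>CO[B:7](OC)[C@H:6]1[CH:2]=[C:1](c2ccco2)[CH:8]=[CH:5]1`, and what the calculation gives for its barrier. In the reactant, C2 bears a hydrogen and a dimethoxyboryl group, bonded through boron B7, and its ring neighbour C1 bears a furan ring, attached through the furan carbon next to the oxygen. The other ring neighbour of C2 is C6, which bears one hydrogen. As drawn, from left to right, this step is a [1,5]-sigmatropic shift of a boryl group around a cyclopentadiene ring. The five-membered ring runs from C2 through C6, C5 and C8 to C1 and closes back on C2, with its two double bonds at C6-C5 and C8-C1. C2 is the saturated carbon of this ring and a stereocentre as drawn, and C5 and C8 each bear one hydrogen. Boron B7 has three bonds, one to C2 and two to the methoxy oxygens. The boron leaves C2: B7-C2 breaks, and B7-C6 forms in the same step. C6-C5 drops to a single bond and C8-C1 drops to a single bond, while C2-C1 rises to a double bond and C5-C8 rises to a double bond. In the product, C6 is the saturated ring carbon and a stereocentre, bearing B7 and a hydrogen, and C2 is an alkene carbon with one hydrogen, standing between C6 and the furan-bearing C1. The geometries come from B3LYP-D3(BJ)/def2-SVP; the barriers, electronic energies in the gas phase, count from the reactant at its lowest located minimum. This step's barrier reads 16.0 kcal/mol at B3LYP/def2-SVP and 17.7 kcal/mol at B3LYP-D3(BJ)/def2-SVP, a move by +1.7 kcal/mol. The class's own record, 92 steps computed alike: a median move of +0.1 kcal/mol, eight of ten from -0.9 kcal/mol to +0.8 kcal/mol: this step lies over the upper end of that span. The class's median move, +0.1 kcal/mol, is slight, and the allowance is what counts; the B3LYP-D3(BJ)/def2-SVP barrier of a next step computed alike is estimated from its B3LYP/def2-SVP barrier by adding the class's median, and 1.0 kcal/mol is the allowance: among the steps counted the allowance covered eight of ten or more. By themselves this step's two barriers differ by 1.7 kcal/mol; counting the median in, the sum is 16.1 kcal/mol, the distance 1.6 kcal/mol: outside the allowance. This step is one of the 92 steps counted.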